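`N#CC/[CH:7]=[CH:8]/[CH2:1][O:3][CH:5]=[CH2:9]`

What does swapping the cyanomethyl group on C7 for a 2-fluorophenyl group do to the barrier of this shift?

Let us begin with the drawings, `[CH2:9]=[CH:5][O:3][CH2:1]/[CH:8]=[CH:7]/CC#N` and `[CH2:9]=[CH:5][O:3][CH2:1]/[CH:8]=[CH:7]/c1ccccc1F`. Both are ethers. O3 carries a vinyl group, C5 and C9, on one side and an allyl chain, C1, C8 and C7, on the other. The varied group sits on C7, at the end of the chain's double bond. In one member C7 holds a methylene that carries a cyano group. In the other member C7 holds the ring of the 2-fluorophenyl group directly. Now look at what must happen in `N#CC/[CH:7]=[CH:8]/[CH2:1][O:3][CH:5]=[CH2:9]>>N#CC[C@@H:7]([CH2:9][CH:5]=[O:3])[CH:8]=[CH2:1]`: C9-C7 forms and O3-C1 breaks, and the reacting atoms form a ring of six atoms, a chair. The varied group therefore stands on an atom that gains a bond.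

What could one reason from these structures alone? The forecaster pictured the allyl part of the transition state carrying some electron deficiency and some radical-like character. It reasoned that a group on C7 able to delocalize this character would stabilize the transition state. The forecaster thought an aryl ring would do this through its pi system. It also expected the ring to conjugate with the double bond of the reactant, and it judged that this stabilization of the starting point should count for less. The forecaster thought the cyanomethyl group would withdraw density from C7 inductively and offer no conjugation in return. It expected the 2-fluorophenyl member to have the lower barrier, and it guessed a figure for the gap.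

Energies are given in electronic energy at ωB97M-V/def2-TZVP//B3LYP-D3(BJ)/def2-SVP in the gas phase, unless something else is named, and a barrier is counted from the reactant at its lowest located minimum. The blind forecast that the 2-fluorophenyl member would have the lower barrier holds: the barrier in electronic energy above the reactant at its lowest located minimum at ωB97M-V/def2-TZVP//B3LYP-D3(BJ)/def2-SVP in the gas phase for the 2-fluorophenyl member, 33.2 kcal/mol, is lower than that for the cyanomethyl member, 34.5 kcal/mol. On the size of the gap, the blind forecast of 1.5 kcal/mol for the gap by which the 2-fluorophenyl member would lie below the other, both barriers taken in electronic energy above the reactant at its lowest located minimum at ωB97M-V/def2-TZVP//B3LYP-D3(BJ)/def2-SVP in the gas phase, came out 0.2 kcal/mol too large, which counts as a hit. The barrier in electronic energy above the reactant at its lowest located minimum at ωB97M-V/def2-TZVP//B3LYP-D3(BJ)/def2-SVP in the gas phase of the 2-fluorophenyl member lies 1.3 kcal/mol below that of the cyanomethyl member.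

Now to the two transition states. The varied group stands on C7. The bond to ask about now is the new one at that atom, C9-C7. C9-C7 at the transition state of the cyanomethyl member, 2.34 Å, is shorter than that bond at the transition state of the 2-fluorophenyl member, 2.39 Å. The bond that breaks lies at the other end of the allyl chain, on C1. O3-C1 at the transition state of the cyanomethyl member, 1.93 Å, is shorter than that bond at the transition state of the 2-fluorophenyl member, 1.99 Å.

For how far each bond has come, and for the atoms they join, one convention applies: bond orders are Wiberg bond orders in the IAO basis and charges are IAO charges, at B3LYP-D3(BJ)/def2-SVP. O3-C1 is further along than C9-C7 at the transition state of the cyanomethyl member, and O3-C1 is further along than C9-C7 at the transition state of the 2-fluorophenyl member. Turning to the four atoms of these two bonds, the two members are about the same in the charge on C9, the charge on O3, the charge on C1 and the charge on C7, all at the transition state. Along the path, the transition state is central in both members. Where the step ends, the reaction energy in electronic energy between the separate, relaxed molecules of the two sides at ωB97M-V/def2-TZVP//B3LYP-D3(BJ)/def2-SVP in the gas phase for the cyanomethyl member, -18.1 kcal/mol, is lower than that for the 2-fluorophenyl member, -14.6 kcal/mol.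

Does the O3-C1 distance at the transition state go along with the barrier in this pair?

In this pair the lower barrier in electronic energy above the reactant at its lowest located minimum at ωB97M-V/def2-TZVP//B3LYP-D3(BJ)/def2-SVP in the gas phase goes with the longer O3-C1 distance at the transition state.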